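The forecaster had the structures, the bonds that change, the level and the medium. It had no number of the calculation. I begin where it began, with the drawing: `N#Cc1cccc([S@:4](=O)[O:2][CH2:9][CH:8]=[CH2:7])c1>>N#Cc1cccc([S@@:4](=O)([CH2:7][CH:8]=[CH2:9])=[O:2])c1`.

The step drawn here, read from left to right, is a [2,3] rearrangement of an allyl sulfinate to an allyl sulfone.

I read the left side slowly. S4 carries the aryl ring, one double-bonded oxygen and O2. The ring also bears a cyano group, meta to sulfur. O2 links S4 to C9. C9 joins C8, and C8 is double-bonded to the terminal carbon C7. Now the right side. C7-S4 forms and C9-O2 breaks. C7-C8 drops to a single bond, and C8-C9 rises to a double bond. O2 stays on sulfur, and O2-S4 rises to a double bond. Sulfur ends up with two oxygens and two carbons. The atoms S4, O2, C9, C8 and C7 make up a ring of five atoms at the transition state.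

Next, the forecaster's reasoning. The forecaster reasoned that the ring with its cyano group would draw electron density from sulfur. A weaker sulfur lone pair should raise the barrier somewhat. The forecaster argued that the same group would help carry charge on the sulfinate fragment as the carbon-oxygen bond loosened. It reasoned that this would partly compensate. It guessed a figure for the barrier from that balance.

The forecaster then turned to geometry. It expected the forming carbon-sulfur bond to be long, since a large sulfur would have only partly made that bond. It expected the breaking carbon-oxygen bond to be clearly stretched from its normal length. The forecaster reasoned that the allyl fragment would couple the two bond changes. It assumed that both changes would be roughly balanced, with moderate asymmetry. It concluded that the transition state would be central.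

I commit to that list and go through it item by item. How high is the climb? Energies are given in electronic energy at ωB97M-V/def2-TZVP//B3LYP-D3(BJ)/def2-SVP in the gas phase, unless something else is named, and a barrier is counted from the reactant at its lowest located minimum. For this step the calculation gives a 34.8 kcal/mol barrier in electronic energy above the reactant at its lowest located minimum at ωB97M-V/def2-TZVP//B3LYP-D3(BJ)/def2-SVP in the gas phase. The blind forecast of 27.0 kcal/mol for the barrier in electronic energy above the reactant at its lowest located minimum at ωB97M-V/def2-TZVP//B3LYP-D3(BJ)/def2-SVP in the gas phase came out 7.8 kcal/mol too low.

What about the two ends of the step? Between them lies a -13.3 kcal/mol reaction energy in electronic energy between the separate, relaxed molecules of the two sides at ωB97M-V/def2-TZVP//B3LYP-D3(BJ)/def2-SVP in the gas phase.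

I move to the saddle point. It carries a single imaginary frequency of 329i cm-1. The path has a single stage.

Take the new bond, C7-S4. The path ends with a C7-S4 distance of 1.84 Å at the product end of the path. The saddle point shows a C7-S4 distance of 2.53 Å at the transition state. The forecast of 2.40 Å for C7-S4 came out 0.13 Å too short, which counts as a hit.

Now the bond that goes. The path opens with a C9-O2 distance of 1.44 Å at the reactant end of the path. The optimised structure has a C9-O2 distance of 2.05 Å at the transition state. The forecast of 2.05 Å for C9-O2 came out exactly right, which counts as a hit.

Lengths are done. I want the electrons next. By bond order is meant the Wiberg bond order in the IAO basis, by charge the IAO charge, at B3LYP-D3(BJ)/def2-SVP.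

I look at the oxygen that stays. The path opens with a charge of -0.57 e on O2 at the reactant end of the path, and the saddle point has a charge of -0.74 e on O2 at the transition state. Sulfur is next. Its values are a charge of 1.24 e on S4 at the reactant end of the path and a charge of 1.45 e on S4 at the transition state.

On to the bonds at the saddle point. The two drawn changes stand at a C7-S4 bond order of 0.22 and a C9-O2 bond order of 0.37. Along the carbon chain the structure has a C8-C9 bond order of 1.42 and a C7-C8 bond order of 1.51. The link between oxygen and sulfur has an O2-S4 bond order of 1.01.

How far has each bond come? C7-S4 has made 30% of its change in bond order. C9-O2 has made 61% of its change in bond order. At the transition state, C9-O2 is further along than C7-S4. The motion across the saddle point tells me something too. Of the stretching of the two forming and breaking bonds in the imaginary mode, C9-O2 makes up 83%. I take the mean last. The two forming and breaking bonds have made 45% of their change in bond order on average at the transition state. The blind forecast that the transition state would be central holds: this is a central transition state.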